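`CC[N-:5]/[N+:7](C)=[N:1]/C.C[CH:8]=[CH2:2]`

The terminal nitrogen N5 carries an ethyl group and a formal negative charge. Its neighbour, the central nitrogen N7, carries a methyl group and a formal positive charge, and the other terminal nitrogen, N1, is double-bonded to N7 and carries a methyl group of its own. On the alkene, C8 bears a methyl group and C2 is the methylene end. The step as drawn is `CC[N-:5]/[N+:7](C)=[N:1]/C.C[CH:8]=[CH2:2]>>CC[N:5]1[N:7](C)[N:1](C)[CH2:2][C@@H:8]1C`.

The step drawn here, read from left to right, is a 1,3-dipolar cycloaddition of an azimine to an alkene.

N1 meets the methylene end and N5 meets the carbon with the methyl group, so two bonds form, N1-C2 and N5-C8. In the same step, N1-N7 drops to a single bond and C2-C8 drops to a single bond. The product `CCN1[C@@H](C)CN(C)N1C` is a neutral ring of five atoms, three nitrogens in a row and two carbons, and each of the three nitrogens keeps its alkyl group. At the saddle point the reacting atoms form a ring of five atoms, and the transition state is endo.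

The saddle point and the minima on both sides were optimised at B3LYP-D3(BJ)/def2-SVP. Every other level enters as a single point on those geometries. How high does the saddle point lie above the separated azimine and alkene, and what does each level make of that height? Here the level is B3LYP-D3(BJ)/def2-SVP in the gas phase, energies are told in electronic energy and a barrier is measured from the separated molecules, save where something else is named. The climb at the level of the optimisation comes to a 15.1 kcal/mol barrier at B3LYP-D3(BJ)/def2-SVP in the gas phase, in electronic energy, above the separated molecules. The first single point brings a 24.0 kcal/mol barrier at B3LYP/6-31G(d)//B3LYP-D3(BJ)/def2-SVP in the gas phase, in electronic energy, above the separated molecules. Staying with the basis set of the optimisation, a single point with another functional brings a 17.6 kcal/mol barrier at ωB97X-D/def2-SVP//B3LYP-D3(BJ)/def2-SVP in the gas phase, in electronic energy, above the separated molecules. The third single point, with a basis set of its own, brings a 19.9 kcal/mol barrier at M06-2X/def2-TZVP//B3LYP-D3(BJ)/def2-SVP in the gas phase, in electronic energy, above the separated molecules.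

What separates the two ends of the step at each of these levels? The optimisation level itself gives a reaction energy of -33.5 kcal/mol at B3LYP-D3(BJ)/def2-SVP in the gas phase, in electronic energy, between the separate, relaxed molecules of the two sides. The first single point yields a reaction energy of -24.8 kcal/mol at B3LYP/6-31G(d)//B3LYP-D3(BJ)/def2-SVP in the gas phase, in electronic energy, between the separate, relaxed molecules of the two sides. The second yields a reaction energy of -41.9 kcal/mol at ωB97X-D/def2-SVP//B3LYP-D3(BJ)/def2-SVP in the gas phase, in electronic energy, between the separate, relaxed molecules of the two sides. The third yields a reaction energy of -35.4 kcal/mol at M06-2X/def2-TZVP//B3LYP-D3(BJ)/def2-SVP in the gas phase, in electronic energy, between the separate, relaxed molecules of the two sides.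

By how much does each single-point barrier differ from the barrier at the level of the optimisation? For the first of the three, with B3LYP-D3(BJ)/def2-SVP as the reference, B3LYP/6-31G(d)//B3LYP-D3(BJ)/def2-SVP gives a barrier, counted from the separated molecules, that is 8.9 kcal/mol higher, in electronic energy in the gas phase. For the second, with B3LYP-D3(BJ)/def2-SVP as the reference, ωB97X-D/def2-SVP//B3LYP-D3(BJ)/def2-SVP gives a barrier, counted from the separated molecules, that is 2.5 kcal/mol higher, in electronic energy in the gas phase. For the third, with B3LYP-D3(BJ)/def2-SVP as the reference, M06-2X/def2-TZVP//B3LYP-D3(BJ)/def2-SVP gives a barrier, counted from the separated molecules, that is 4.8 kcal/mol higher, in electronic energy in the gas phase.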